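`FC(F)(F)c1cccc(/[CH:3]=[CH:6]\[CH2:4][O:5][C:9]#[N:1])c1>>FC(F)(F)c1cccc([C@@H:3]([N:1]=[C:9]=[O:5])[CH:6]=[CH2:4])c1`

`CC(C)O/[CH:3]=[CH:6]\[CH2:4][O:5][C:9]#[N:1]>>CC(C)O[C@@H:3]([CH:6]=[CH2:4])[N:1]=[C:9]=[O:5]`

The two reactions shown share their class: either one, taken from left to right as drawn, is a [3,3]-sigmatropic rearrangement of an allylic cyanate or thiocyanate to an isocyanate or isothiocyanate.

One change separates the two: the group on C3. The 3-(trifluoromethyl)phenyl member has a 3-(trifluoromethyl)phenyl ring there, joined through a ring carbon; the isopropoxy member has an isopropoxy group, joined through its oxygen. The rest goes for both members. Left-hand side: an allylic cyanate. C3 and C6 are the alkene carbons, C6 is bonded to the methylene carbon C4, C4 to O5, and O5 to the cyano group, C9 and N1. Right-hand side: an isocyanate. N1, C9 and O5 make up the isocyanate group, C6 and C4 make up a terminal vinyl group, and both groups hang on C3. Bond bookkeeping: N1-C3 is new on the right, and O5-C4 is gone. C4-C6 rises to a double bond, and so does C9-O5. C6-C3 drops to a single bond. N1-C9 drops from triple to double. Where the changed group sits: directly on C3 on both sides, so on an atom whose bonds change. On the left, C3 is the alkene carbon with no bond to C4. On the right, C3 is the saturated carbon that holds N1 and the vinyl group.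

The structures of reactants and products were optimised once, at B3LYP-D3(BJ)/def2-SVP, and both levels use them; a difference of 1.0 kcal/mol or less is too close to call; above that, the lower reaction energy is the more negative or less positive one; a reaction energy is, for both members, the difference between the reactant and the product, each at its lowest located minimum, left-hand side subtracted from right-hand side; neither the kind of energy nor the medium changes: each number is an electronic reaction energy in the gas phase.

At B3LYP-D3(BJ)/def2-SVP the reaction energy of the 3-(trifluoromethyl)phenyl member is -28.0 kcal/mol and that of the isopropoxy member -25.0 kcal/mol: the 3-(trifluoromethyl)phenyl member is lower in reaction energy by 3.0 kcal/mol.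

At B3LYP-D3(BJ)/def2-TZVP the 3-(trifluoromethyl)phenyl member shows a reaction energy of -26.6 kcal/mol, the isopropoxy member one of -23.7 kcal/mol; the 3-(trifluoromethyl)phenyl member's reaction energy is the lower of the two, by 2.9 kcal/mol.

The difference, the isopropoxy member's reaction energy less the 3-(trifluoromethyl)phenyl member's, is itself a reaction energy: that of a formal exchange, the isopropoxy member's reaction run forwards and the 3-(trifluoromethyl)phenyl member's run backwards.

The shifts from B3LYP-D3(BJ)/def2-SVP to B3LYP-D3(BJ)/def2-TZVP are +1.4 kcal/mol (the 3-(trifluoromethyl)phenyl member) and +1.3 kcal/mol (the isopropoxy member); the difference reads +3.0 kcal/mol at B3LYP-D3(BJ)/def2-SVP and +2.9 kcal/mol at B3LYP-D3(BJ)/def2-TZVP and so changes by 0.1 kcal/mol.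

Within the class (206 counted pairs from 148 reactions), 0.4 kcal/mol is the median size of a difference's change, 2.3 kcal/mol that of a reaction energy's shift; in eight pairs out of ten the change is 0.8 kcal/mol or less; of 152 pairs with a lower member at B3LYP-D3(BJ)/def2-SVP, that member is still the lower at B3LYP-D3(BJ)/def2-TZVP in 145, the other one in none, and the call is too close in 7; this pair is part of that count.

In the case of one more pair from this class, carry the difference at B3LYP-D3(BJ)/def2-SVP over unchanged; eight times out of ten the difference at B3LYP-D3(BJ)/def2-TZVP lies within 0.8 kcal/mol of that; in 145 of the 152 ranked pairs the lower member stays the same; one reaction energy alone shifts by 2.3 kcal/mol in the median, at least double the 0.4 kcal/mol of a difference; what is measured is the change of level, not the error of either level.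

For this pair the rule is off by 0.1 kcal/mol, a miss within the 0.8 kcal/mol that covers eight pairs in ten; at B3LYP-D3(BJ)/def2-SVP as at B3LYP-D3(BJ)/def2-TZVP, the lower reaction energy belongs to the 3-(trifluoromethyl)phenyl member.

How often such an estimate holds was counted on some computed cases of the class; for further cases it may hold less often.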